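`COc1ccc(-[c:8]2[n:5][n:9][n:3](C)[n:2]2)o1`

Notes to self, tetrazole step. C8 carries a furan ring joined through a carbon next to the ring oxygen, and the other carbon next to that oxygen bears a methoxy group. N3 carries a methyl group. N2 sits between C8 and N3, and N5 and N9 complete the ring with no substituent on either.

The reaction as drawn: `COc1ccc(-[c:8]2[n:5][n:9][n:3](C)[n:2]2)o1>>COc1ccc([C:8]#[N+:2][N-:3]C)o1.[N:5]#[N:9]`. The step drawn here, read from left to right, is a loss of dinitrogen from a 2,5-disubstituted tetrazole to a nitrile imine. C8-N5 and N3-N9 break, and N5 and N9 depart as dinitrogen. N2 stays bonded to both C8 and N3, so the furan end and the methyl end stay joined through it.

From the structures one would expect a costly step, because the ring should give up its stabilisation before the triple bond of dinitrogen pays it back. The product dipole should also be a high-energy species, and the furyl group should trim the cost only slightly. The forecaster reasoned that N3-N9 would be the weaker of the two bonds. It pictured N3-N9 as a single bond burdened by lone-pair repulsion from the methylated nitrogen. C8-N5 should keep some double-bond character through the ring. N3-N9 should therefore lengthen first, and C8-N5 should follow. The transition state should be central on the path, because the product side should lie uphill and the fragments should have to separate considerably before the dipole appears. The forecaster concluded that everything would pass through one transition state in a single stage with no intermediate.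

Now the calculation itself. What follows is electronic energy at B3LYP-D3(BJ)/def2-SVP in the gas phase wherever nothing else is named, with each barrier counted from the minimum at the reactant end of the path. By bond order is meant the Wiberg bond order in the IAO basis, by charge the IAO charge.

Watch C8-N5 and N3-N9: at 4% of the stretch of the path in which the bonds change the electronic energy at B3LYP-D3(BJ)/def2-SVP in the gas phase is 11.9 kcal/mol above the minimum at the reactant end of the path, with C8-N5 at 1.39 Å (bond order 1.24), N3-N9 at 1.45 Å (1.15).

Where does the transition state lie on this stretch? The transition state lies at 50% of the stretch of the path in which the bonds change. The blind forecast that the transition state would be central does not hold: the two breaking bonds have made 64% of their change in bond order at the transition state, on average: by that measure (under 40% early, over 60% late) it is late; where it lies on the way, in per cent of the stretch, is another measure.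

Do C8-N5 and N3-N9 change in one go or one after the other? N3-N9 reaches half of its change at 32% of the stretch of the path in which the bonds change, and C8-N5 reaches half of its change at 45% of that stretch. The blind forecast that N3-N9 would change before C8-N5 along the path has the numbers leaning in its favour: they put N3-N9 ahead, though not by enough on every measure for a firm call.

How many stages does the path have? The forecast that the path would run in one stage holds: the path has a single stage.

The climb comes out as a barrier of 49.9 kcal/mol in electronic energy above the minimum at the reactant end of the path at ωB97M-V/def2-TZVP//B3LYP-D3(BJ)/def2-SVP in the gas phase. Beside it stands a barrier of 42.6 kcal/mol in electronic energy above the minimum at the reactant end of the path at B3LYP-D3(BJ)/def2-SVP in the gas phase. The blind forecast of 39.0 kcal/mol for the barrier in electronic energy above the minimum at the reactant end of the path at B3LYP-D3(BJ)/def2-SVP in the gas phase was 3.6 kcal/mol too low.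

Now C8-N5 and N3-N9 again: at 99% of the stretch of the path in which the bonds change the electronic energy at B3LYP-D3(BJ)/def2-SVP in the gas phase is 27.9 kcal/mol above the minimum at the reactant end of the path, with C8-N5 at 2.43 Å (bond order 0.08), N3-N9 at 2.52 Å (0.08). At 99% of that stretch the path is not yet at its end: the energy there lies 7.7 kcal/mol above the minimum at the product end of the path. The step comes with a reaction energy of 20.2 kcal/mol in electronic energy between the minima at the two ends of the path at B3LYP-D3(BJ)/def2-SVP in the gas phase.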